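In `C/[CH:1]=[CH:8]\[CH:3](N)[NH:7]C>>C[CH:1](/[CH:8]=[CH:3]\N)[NH:7]C`, N7-C1 forms and C3-N7 breaks. The steps of its class are taken from two public data sets and computed anew: those in which the same pattern of bonds between the same elements forms, breaks and changes in order. The reactant is an open-chain diamine, neutral as drawn, with a backbone of four carbon atoms: a methyl group, C1, C8 and C3. C1 and C8 are joined by a double bond, drawn cis, with the methyl group and C3 on the same side. C1 bears the methyl group and one hydrogen, and C8 bears one hydrogen. C3 is a saturated carbon that bears one hydrogen, a primary amino group and N7, and it therefore carries two nitrogen atoms. N7 is a secondary amine nitrogen: it bears one hydrogen and a methyl group, and its third bond runs to C3. In the same step, C8-C1 drops to a single bond and C3-C8 rises to a double bond. C8 stands between the two carbon ends, C1 and C3, and the unit that changes its carbon partner is N7 with its methyl group and its hydrogen. The primary amino group stays on C3, and every hydrogen atom stays on the atom that bears it in the reactant. At the saddle point the reacting atoms N7, C1, C8 and C3 form a ring of four atoms. The product is an open-chain isomer of the reactant. New in it are the bond from C1 to N7, which leaves C1 bearing the methyl group, one hydrogen and N7, and the double bond C3-C8, drawn cis, with C1 and the amino nitrogen on the same side. C3 now bears one hydrogen and the primary amino group, an enamine unit. Barriers from the minimum at the reactant end of the path, in electronic energy, in the gas phase, on geometries optimised at B3LYP-D3(BJ)/def2-SVP. From M06-2X/def2-TZVP to ωB97M-V/def2-TZVP this step's barrier goes from 70.0 kcal/mol to 68.4 kcal/mol: by -1.6 kcal/mol. The 181 steps of its class computed alike show -1.5 kcal/mol in the median for that change, eight of ten between -2.2 kcal/mol and -0.9 kcal/mol: this step lies inside that span. A next step of this class computed alike: its barrier at M06-2X/def2-TZVP plus the class's median, give or take 0.7 kcal/mol, is what to expect at ωB97M-V/def2-TZVP: it held in eight of ten or more of these steps. For this step the sum is 68.5 kcal/mol and the barrier at ωB97M-V/def2-TZVP 68.4 kcal/mol: 0.1 kcal/mol apart, within the allowance; with nothing added the two barriers lie 1.6 kcal/mol apart; this step is one of the 181 steps counted.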